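Question: for the step drawn here, which bonds change between which named atoms, how high is its barrier, and where does that barrier stand among steps of its class?

Two cyclobutyl rings sit on the reacting silicon and a methyl group sits on the reacting sulfur in the reaction `C[S@H+:6][Si-:5](C1CCC1)C1CCC1>>C[S:6][SiH:5](C1CCC1)C1CCC1`.

As drawn, from left to right, this step is a shift of a hydrogen from sulfur to silicon in the Lewis adduct of a silylene with a single thiol molecule, the second half of the insertion into the S-H bond, computed in the gas phase.

In the reactant, S6 bears three groups: the methyl group, H6 and Si5. It carries a formal positive charge. Si5 carries a formal negative charge and holds three bonds, one to S6 and one to a ring carbon of each cyclobutyl ring. Each of these rings has four carbon atoms. H6 is the one hydrogen on either reacting atom, and the two atoms that exchange it are direct neighbours. The S6-H6 bond breaks and the Si5-H6 bond forms. What is new in the product `C[S:6][SiH:5](C1CCC1)C1CCC1` is the Si5-H6 bond: Si5 now bears four bonds, S6 bears two, and neither atom carries a formal charge.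

On geometries from B3LYP-D3(BJ)/def2-SVP throughout: electronic energies in the gas phase, with barriers from the reactant at its lowest located minimum.

At B3LYP/def2-SVP this step's barrier is 9.0 kcal/mol, at B3LYP-D3(BJ)/def2-SVP 11.2 kcal/mol: a move by +2.2 kcal/mol.

The moves of 141 steps computed alike in its class have the median +0.7 kcal/mol; between -0.7 kcal/mol and +2.0 kcal/mol fall eight of ten moves: this step lies over the upper end of that span.

The steps scatter around the class's median move, +0.7 kcal/mol, by more than its size, so mind the allowance first; for a next step computed alike, put the B3LYP-D3(BJ)/def2-SVP barrier at the B3LYP/def2-SVP barrier plus the class's median, allowance 1.4 kcal/mol: no fewer than eight of ten counted steps lay within the allowance.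

Before anything is added, this step's two barriers stand 2.2 kcal/mol apart; with the median added the sum reads 9.7 kcal/mol and misses by 1.5 kcal/mol: outside the allowance.

This step belongs to the 141 steps counted.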